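Bonds to make and break, read off `CC(=O)[CH:5]=[N+:7]=[N-:4].COC[CH:1]=[S:9]>>COC[C@@H:1]1[N:4]=[N:7][C@@H:5](C(C)=O)[S:9]1`: C5-S9 and N4-C1 form, while C5-N7 and S9-C1 each drop to a single bond. As drawn, from left to right, this step is a 1,3-dipolar cycloaddition of a diazo compound to a thiocarbonyl group.

Now the partners, one at a time. The diazo partner is `CC(=O)[CH:5]=[N+:7]=[N-:4]`. Its C5 carries one hydrogen and an acetyl group and is double-bonded to N7. N7 holds the formal plus charge, and terminal N4 holds the formal minus charge. The thiocarbonyl partner is `COC[CH:1]=[S:9]`, a thioaldehyde: C1 is double-bonded to S9 and carries one hydrogen and a methoxymethyl group.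

The product is `COC[C@@H:1]1[N:4]=[N:7][C@@H:5](C(C)=O)[S:9]1`, with a new five-membered ring made of C1, N4, N7, C5 and S9. Note for later: N7 and N4 carry zero formal charge here. C1 now bears S9, N4, its hydrogen and the methoxymethyl group. C5 now bears S9, N7, its hydrogen and the acetyl group. Both C1 and C5 are drawn as stereocentres.

B3LYP-D3(BJ)/def2-SVP, gas phase, for energies, geometries and harmonic frequencies alike; in this class two molecules meet at the saddle point, and both barriers count from the separated molecules. The energy that vibrations keep at absolute zero, the zero-point energy, differs between starting point and saddle point: that difference is added to the electronic barrier. The electronic barrier of this step, 3.0 kcal/mol, becomes 4.5 kcal/mol with zero-point energy: the correction amounts to +1.5 kcal/mol. 44 steps counted for the class: a median correction of +1.4 kcal/mol, four in five between +1.0 kcal/mol and +1.8 kcal/mol; this step's correction lies inside that range. With 1.4 kcal/mol added, the electronic barrier met the barrier with zero-point energy within 0.4 kcal/mol in at least four of five counted steps; the same serves for a further step of the class. Checked on this step itself: 4.4 kcal/mol from the rule, 4.5 kcal/mol from the calculation, a distance of 0.1 kcal/mol, inside the margin.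

How often such an estimate holds was counted on some computed cases of the class; for further cases it may hold less often.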